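Start with the drawing and trust nothing past it: `O=[N+]([O-])c1cccc(/[CH:8]=[CH:4]/[O:6][CH2:9][CH:7]=[CH2:2])c1>>O=[N+]([O-])c1cccc([C@H:8]([CH2:2][CH:7]=[CH2:9])[CH:4]=[O:6])c1`. The benzene ring with its nitro group sits on C8, and C8 is joined by a double bond to C4. C4 carries O6, an ether oxygen, and O6 is tied to the methylene C9. C9 leads on to C7, and C7 is joined by a double bond to the terminal methylene C2. C8, C4 and C7 each carry one hydrogen; C9 and C2 carry two each. So C8, C4, O6, C9, C7 and C2 stand in one unbroken chain of six atoms.

As drawn, from left to right, this step is a Claisen-type [3,3]-sigmatropic rearrangement of an allyl vinyl or allyl aryl ether, sulfide or amine.

In the product C8 keeps the benzene ring and holds both C2 and C4, C4 is an aldehyde carbon bearing O6, and C9 is a terminal methylene on C7. As drawn, C8-C2 forms and O6-C9 breaks. C4-O6 rises to a double bond and C9-C7 rises to a double bond, while C8-C4 drops to a single bond and C7-C2 drops to a single bond.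

The drawing settles the connections and nothing on the path between them. Two conventions are needed for that path. Here the level is B3LYP-D3(BJ)/def2-SVP in the gas phase, energies are told in electronic energy and a barrier is measured from the minimum at the reactant end of the path, save where something else is named. By bond order is meant the Wiberg bond order in the IAO basis.

How far apart are C8 and C2 on the climb, and how long is O6-C9? The point at 3% of the stretch of the path in which the bonds change has an electronic energy at B3LYP-D3(BJ)/def2-SVP in the gas phase of 13.9 kcal/mol above the minimum at the reactant end of the path, with 2.67 Å for C8-C2 (bond order 0.04), 1.50 Å for O6-C9 (0.86).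

Where does the transition state lie? 38% of the stretch of the path in which the bonds change lies before the transition state. How far have the bond changes come there? Judged by how far the bond changes have come at the transition state, 43% on average (under 40% early, over 60% late), the transition state is central; the per cent of the stretch says where it lies on the way, which is another measure.

How high does it stand? The calculation gives a barrier of 26.1 kcal/mol in electronic energy above the minimum at the reactant end of the path at B3LYP-D3(BJ)/def2-SVP in the gas phase. Beside it stands a barrier of 31.0 kcal/mol in electronic energy above the minimum at the reactant end of the path at ωB97M-V/def2-TZVP//B3LYP-D3(BJ)/def2-SVP in the gas phase.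

What do C8-C2 and O6-C9 look like at that saddle point? The point at 38% of the stretch of the path in which the bonds change has an electronic energy at B3LYP-D3(BJ)/def2-SVP in the gas phase of 26.1 kcal/mol above the minimum at the reactant end of the path, with 2.38 Å for C8-C2 (bond order 0.28), 1.97 Å for O6-C9 (0.39).

Which of the two has come further? At the transition state, O6-C9 is further along than C8-C2. Do the two bonds change together, or one after the other? Along the path O6-C9 changes before C8-C2. When does each of C8-C2 and O6-C9 reach the middle of its change? O6-C9 has made half of its change by 33% of the stretch of the path in which the bonds change, and C8-C2 has made half of its change by 55% of that stretch. The path runs in one stage.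

What remains of O6-C9, and how short is C8-C2, at the last point of that stretch? The point at 99% of the stretch of the path in which the bonds change has an electronic energy at B3LYP-D3(BJ)/def2-SVP in the gas phase of 1.8 kcal/mol below the minimum at the reactant end of the path, with 1.62 Å for C8-C2 (bond order 0.91), 2.54 Å for O6-C9 (0.02). The point at 99% of that stretch is not the path's end: its energy stands 9.9 kcal/mol above the minimum at the product end of the path. The step as drawn has a -11.7 kcal/mol reaction energy in electronic energy between the minima at the two ends of the path at B3LYP-D3(BJ)/def2-SVP in the gas phase.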